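`O=[C:8]=[C:9](F)F.CC[C:4]#[C:7]C1OCCO1`

Let us begin with what stays the same in both reactions. One partner is the ketene `O=C=C(F)F`, the other is an alkyne, and an ethyl group stands on C4 in both. We write out one of the pair, the 1,3-dioxolan-2-yl member: `O=[C:8]=[C:9](F)F.CC[C:4]#[C:7]C1OCCO1>>CC[C:4]1=[C:7](C2OCCO2)[C:8](=O)[C:9]1(F)F`. Two bonds form as drawn, C9-C4 and C8-C7. The product carries a four-membered ring with a ketone in it and two fluorines on the carbon next to the ketone.

The second reaction differs in one group alone: the 1,3-dioxolan-2-yl ring on C7 gives way to cyclobutyl, and the alkyne becomes `CC[C:4]#[C:7]C1CCC1`. C7 is one end of the new C8-C7 bond, and the varied group stands directly on that atom. C4, across the triple bond, carries the other new bond, C9-C4.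

What does this one change do to the barrier? What does it do to C8-C7, at the carbon that bears the group, and what to C9-C4, one atom further off?

A word on what we count: energies are given in electronic energy at ωB97M-V/def2-TZVP//B3LYP-D3(BJ)/def2-SVP in the gas phase and a barrier is counted from the complex of the two partners, unless something else is named. In the calculation, from the cyclobutyl member to the 1,3-dioxolan-2-yl member the barrier in electronic energy above the complex of the two partners at ωB97M-V/def2-TZVP//B3LYP-D3(BJ)/def2-SVP in the gas phase goes up by 2.9 kcal/mol, from 5.6 kcal/mol to 8.5 kcal/mol.

Now we look at the two transition states, one bond at a time. We take C8-C7, the bond at the varied carbon: C8-C7 at the transition state of the 1,3-dioxolan-2-yl member, 1.99 Å, is longer than that bond at the transition state of the cyclobutyl member, 1.91 Å. Across the triple bond we come to C9-C4, and there C9-C4 at the transition state of the cyclobutyl member, 2.74 Å, is shorter than that bond at the transition state of the 1,3-dioxolan-2-yl member, 2.83 Å.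

We turn next to bond orders, and the bond orders are of Wiberg's kind, in the IAO basis, at B3LYP-D3(BJ)/def2-SVP. Which of the two new bonds has come further in each member? At the transition state of the cyclobutyl member, C9-C4 is less advanced than C8-C7. C8-C7 is further along than C9-C4 at the transition state of the 1,3-dioxolan-2-yl member. Setting the pair side by side, the two members are about the same in the share of its change in bond order that C9-C4 has made and the share of its change in bond order that C8-C7 has made, all at the transition state. As for the place on the path, the transition state is early in both members.

Where does the step end? The reaction energy in electronic energy between the minima at the two ends of the path at ωB97M-V/def2-TZVP//B3LYP-D3(BJ)/def2-SVP in the gas phase for the cyclobutyl member, -70.9 kcal/mol, and that for the 1,3-dioxolan-2-yl member, -69.9 kcal/mol, are about the same.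

Does the barrier go along with the C9-C4 distance at the transition state in this pair?

In this pair the lower barrier in electronic energy above the complex of the two partners at ωB97M-V/def2-TZVP//B3LYP-D3(BJ)/def2-SVP in the gas phase goes with the shorter C9-C4 distance at the transition state.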